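Notes to self on this step, drawn from left to right: `C[S:4]C1CC1.N#Cc1cccc([C:3](=[O:9])[O:5][OH:7])c1>>C[S@:4](C1CC1)=[O:7].N#Cc1cccc([C:3]([OH:9])=[O:5])c1`.

The forecaster thought of S4 as the nucleophile, a sulfur with two lone pairs and with a methyl group and a cyclopropyl ring to push electrons toward it.

As drawn, from left to right, this step is an oxidation of a sulfide or thiophene at sulfur by a peracid. Partner A is `C[S:4]C1CC1`, which bears S4, and partner B is `N#Cc1cccc([C:3](=[O:9])[O:5][OH:7])c1`, which bears H7, C3, O5, O7 and O9.

Reading the drawing: S4 is bonded to a methyl carbon and to a carbon of a three-membered ring. In partner B, C3 sits on a six-membered ring, double-bonded to O9 and single-bonded to O5. O5 is bonded to O7, and O7 carries H7. The cyano group stands on the same ring, with one ring carbon between its point of attachment and that of C3. S4-O7 and H7-O9 are the two bonds that form, and O7-H7 and O7-O5 are the two that break. On the drawing, C3-O9 drops to a single bond and O5-C3 rises to a double bond. O7 ends up on S4 and H7 ends up on O9, so the acid that leaves keeps O5 and O9 on C3.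

The forecaster judged O7 to be the electrophilic end, on a weak bond to O5. It reasoned that the carbonyl group and the cyano group would sharpen that electrophilic character. The forecaster pictured one concerted event: attack of the sulfur lone pair on O7 along the O7-O5 axis, with H7 handed across to O9 in that same event. It reasoned that this handover would avoid charge separation and would hold the barrier down. The forecaster expected the cyano group to bring the barrier down further. It reasoned that a very stable product and an oxygen on a weak bond should place the transition state early. The O7-O5 bond should then be stretched but short of broken. The forming S4-O7 bond should still be long against its final value. The forecaster guessed a value for each of those two distances and for the barrier above the complex of the two partners.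

Now the calculation. What kind of path is it? The path runs in one stage, and the saddle point carries a single imaginary frequency of 302i cm-1.

Start with the sulfur side of the transferring oxygen. The optimised structure has an S4-O7 distance of 2.26 Å at the transition state. The forecast of 2.06 Å for S4-O7 was 0.20 Å too short. Beyond the saddle the path ends with an S4-O7 distance of 1.54 Å at the product end of the path.

The link to O5 is next, with an O7-O5 distance of 1.42 Å at the reactant end of the path and then an O7-O5 distance of 1.75 Å at the transition state. The forecast of 1.88 Å for O7-O5 was 0.13 Å too long, which counts as a hit.

For H7 the path has an O7-H7 distance of 1.00 Å at the reactant end of the path, then an O7-H7 distance of 0.99 Å at the transition state, and next to it an H7-O9 distance of 1.75 Å.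

Next, bond orders and charges. The bond orders are of Wiberg's kind, in the IAO basis and the charges are IAO charges, at B3LYP-D3(BJ)/def2-SVP. The sulfur and peroxide bonds at the saddle show S4-O7 with a bond order of 0.37 at the transition state and O7-O5 with a bond order of 0.58. S4-O7 stands at 31% of its change in bond order, and O7-O5 stands at 40% of its change in bond order. The four forming and breaking bonds have made 20% of their change in bond order on average. The blind forecast that the transition state would be early holds: the saddle point is early.

Turning to H7, H7-O9 stands at 11% of its change in bond order at the transition state, and O7-H7 stands at -1% of its change in bond order. Along the path H7-O9 and O7-H7 change together. Along the path H7-O9 lags behind S4-O7, and along the path H7-O9 lags behind O7-O5.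

For the motion across the saddle, S4-O7 makes up 53% of the stretching of the four forming and breaking bonds in the imaginary mode, and O7-O5 makes up 45% of the stretching of the four forming and breaking bonds in the imaginary mode.

Charge moves between the two molecules: partner A has given up 0.36 e of charge at the transition state, and partner B has taken up 0.36 e of charge at the transition state. Atom by atom, S4 has a charge of 0.13 e on S4 at the reactant end of the path and then a charge of 0.37 e on S4 at the transition state. O5 has a charge of -0.16 e on O5 at the reactant end of the path and then a charge of -0.31 e on O5 at the transition state. On the orbital side, the gap from the HOMO of partner B to the LUMO of partner A at B3LYP-D3(BJ)/def2-SVP, 9.1 eV, is larger than the gap from the HOMO of partner A to the LUMO of partner B at B3LYP-D3(BJ)/def2-SVP, 3.4 eV.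

Energies now. Energies are given in electronic energy at ωB97M-V/def2-TZVP//B3LYP-D3(BJ)/def2-SVP in the gas phase, unless something else is named, and a barrier is counted from the complex of the two partners. The step as a whole comes with a reaction energy in electronic energy between the minima at the two ends of the path at ωB97M-V/def2-TZVP//B3LYP-D3(BJ)/def2-SVP in the gas phase that comes to -55.9 kcal/mol. Shape costs come next: the electronic distortion energy of partner B at B3LYP-D3(BJ)/def2-SVP in the gas phase, 19.2 kcal/mol, is larger than that of partner A, 0.6 kcal/mol. The saddle point also holds an electronic interaction energy of -20.7 kcal/mol between the two distorted partners at the transition state at B3LYP-D3(BJ)/def2-SVP in the gas phase.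

Finally the climb itself, where the calculation gives a barrier of 16.7 kcal/mol in electronic energy above the complex of the two partners at ωB97M-V/def2-TZVP//B3LYP-D3(BJ)/def2-SVP in the gas phase. The blind forecast of 11.0 kcal/mol for the barrier in electronic energy above the complex of the two partners at ωB97M-V/def2-TZVP//B3LYP-D3(BJ)/def2-SVP in the gas phase was 5.7 kcal/mol too low.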